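One bond has to be made in `CC(C)C[N+:8](=[CH2:5])[C-:1](C#N)[C:7](C)=[O:9]>>CC(C)C[N:8]1[CH2:5][O:9][C:7](C)=[C:1]1C#N`: C5-O9 forms. Nothing breaks outright. N8-C5 drops to a single bond, C7-O9 drops to a single bond, and C1-C7 rises to a double bond. In the reactant, N8 carries the formal plus charge and holds the methylene end C5 by a double bond. C1 carries the formal minus charge and bears the cyano group and the acetyl group, whose carbon is C7 and whose oxygen is O9. The isobutyl group stands on N8 on both sides of the arrow. The product carries a five-membered ring.

The step drawn here, read from left to right, is a ring closure of an acyl azomethine ylide to a 4-oxazoline.

How high is the barrier to this closure? How much does that number move when the kind of energy changes? From where is it counted, and where does the step end? One and the same saddle point offers several numbers to quote, so it pays to take them in turn.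

What follows is electronic energy at ωB97M-V/def2-TZVP on geometries from B3LYP-D3(BJ)/def2-SVP in the gas phase, with each barrier counted from the reactant at its lowest located minimum, wherever nothing else is named. On that footing the closure costs a barrier of 8.8 kcal/mol above the reactant at its lowest located minimum, in electronic energy at ωB97M-V/def2-TZVP//B3LYP-D3(BJ)/def2-SVP in the gas phase.

Zero-point energy is the energy of vibration that a molecule keeps even in its lowest state. With that term included, the closure shows a barrier of 8.7 kcal/mol above the reactant at its lowest located minimum, in electronic energy with zero-point energy at ωB97M-V/def2-TZVP//B3LYP-D3(BJ)/def2-SVP in the gas phase. Enthalpy comes next, and here the step has a barrier of 8.3 kcal/mol above the reactant at its lowest located minimum, in enthalpy at ωB97M-V/def2-TZVP//B3LYP-D3(BJ)/def2-SVP in the gas phase. The barrier, counted from the reactant at its lowest located minimum, moves by 0.5 kcal/mol when enthalpy takes the place of electronic energy at B3LYP-D3(BJ)/def2-SVP in the gas phase: the two values count as about the same.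

Free energy is the next kind to try, and the step carries a barrier of 8.9 kcal/mol above the reactant at its lowest located minimum, in free energy (harmonic, 1 atm) at ωB97M-V/def2-TZVP//B3LYP-D3(BJ)/def2-SVP in the gas phase. A different treatment of the low modes gives a barrier of 8.8 kcal/mol above the reactant at its lowest located minimum, in free energy (low modes after Grimme, 1 atm) at ωB97M-V/def2-TZVP//B3LYP-D3(BJ)/def2-SVP in the gas phase. The standard state is the remaining choice. With the harmonic treatment, the closure then has a barrier of 8.9 kcal/mol above the reactant at its lowest located minimum, in free energy (harmonic, 1 M) at ωB97M-V/def2-TZVP//B3LYP-D3(BJ)/def2-SVP in the gas phase. With the other treatment of the low modes, it has a barrier of 8.8 kcal/mol above the reactant at its lowest located minimum, in free energy (low modes after Grimme, 1 M) at ωB97M-V/def2-TZVP//B3LYP-D3(BJ)/def2-SVP in the gas phase.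

Now the starting point of the count. The whole step happens inside one molecule. The minimum at the reactant end of the path is a starting point of its own, and counted from there the closure has a barrier of 8.8 kcal/mol above the minimum at the reactant end of the path, in electronic energy at ωB97M-V/def2-TZVP//B3LYP-D3(BJ)/def2-SVP in the gas phase.

Where does the closure lead? The step has a -7.8 kcal/mol reaction energy between the minima at the two ends of the path, in electronic energy at ωB97M-V/def2-TZVP//B3LYP-D3(BJ)/def2-SVP in the gas phase. The calculation also gives a -1.7 kcal/mol reaction energy between the minima at the two ends of the path, in electronic energy at B3LYP-D3(BJ)/def2-SVP in the gas phase.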